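Student: What goes on along the path of this reaction, `COCS[C:8]([O:2][CH2:3][CH:6]=[CH2:1])=[S:4]>>COCS[C:8](=[O:2])[S:4][CH2:1][CH:6]=[CH2:3]`?

Tutor: Let us take it slowly and start at the reactant end, with every bond as the left side of the drawing has it. C8 carries three neighbours: S4 by a double bond, O2 by a single bond, and another sulfur atom, unlabelled, which holds the methoxymethyl group. From O2 a three-carbon chain runs through C3 and C6 to C1, and C6 and C1 share the double bond at the end of that chain. So S4, C8, O2, C3, C6 and C1 are the atoms to keep in view, and the methoxymethyl group stands unchanged on both sides of the drawing.

The step drawn here, read from left to right, is a [3,3] rearrangement of an O-allylic thiono compound to the S-allylic thiolo compound, drawn as one step.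

Now read the right side of the drawing against the left. S4-C1 forms and O2-C3 breaks. C8-O2 rises to a double bond, and S4-C8 drops to a single bond. C3-C6 rises to a double bond, and C6-C1 drops to a single bond. C1 and C3 therefore trade places: on the left C3 is the methylene carbon on oxygen and C1 is the open end of the double bond, while on the right C1 is the methylene carbon on sulfur and C3 is the open end.

Two conventions come in here. Unless something else is named, barriers are counted from the minimum at the reactant end of the path and given in electronic energy, in the gas phase, at B3LYP-D3(BJ)/def2-SVP. By bond order is meant the Wiberg bond order in the IAO basis.

The two bonds to watch along the path are S4-C1 and O2-C3. In the calculation, at 1% of the stretch of the path in which the bonds change, the electronic energy at B3LYP-D3(BJ)/def2-SVP in the gas phase is 13.8 kcal/mol above the minimum at the reactant end of the path, with S4-C1 at 2.93 Å (bond order 0.04), O2-C3 at 1.50 Å (0.82).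

With S4-C1 and O2-C3 in view, where does the transition state lie? The transition state comes at 32% of the stretch of the path in which the bonds change. Judged by how far the bond changes have come, the transition state is early. The climb to that transition state comes out as a barrier of 22.7 kcal/mol at B3LYP-D3(BJ)/def2-SVP in the gas phase, in electronic energy, above the minimum at the reactant end of the path. Beside it stands a barrier of 27.9 kcal/mol at ωB97M-V/def2-TZVP//B3LYP-D3(BJ)/def2-SVP in the gas phase, in electronic energy, above the minimum at the reactant end of the path.

Which of the two bonds has come further at the transition state? At the transition state, O2-C3 is further along than S4-C1.

Do S4-C1 and O2-C3 change together or one after the other? Along the path O2-C3 changes before S4-C1. As computed, O2-C3 reaches half of its change at 31% of the stretch of the path in which the bonds change, while S4-C1 reaches half of its change at 52% of that stretch. The path runs in one stage.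

Now look again at S4-C1 and O2-C3, this time on the product side of the transition state. On the computed path, at 74% of the stretch of the path in which the bonds change, the electronic energy at B3LYP-D3(BJ)/def2-SVP in the gas phase is 11.5 kcal/mol above the minimum at the reactant end of the path, with S4-C1 at 2.28 Å (bond order 0.70), O2-C3 at 2.38 Å (0.06).

From the point at 74% of that stretch the energy has 25.6 kcal/mol yet to fall to the minimum at the product end of the path. The step has a -14.1 kcal/mol reaction energy at B3LYP-D3(BJ)/def2-SVP in the gas phase, in electronic energy, between the minima at the two ends of the path.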